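Notes on one step, for later. The forecaster could see the structures, the bonds that change, the level, the medium and what was being asked; it could see no number of the calculation. The reaction as drawn: `C[C:2](=[O:1])[C:8](c1ccccn1)=[C:9]=[O:4].[CH2:10]=[O:5]>>C[C:2]1=[C:8](c2ccccn2)[C:9](=[O:4])[O:5][CH2:10][O:1]1`. The step drawn here, read from left to right, is a [4+2] cycloaddition of an alpha-oxoketene with a carbonyl compound to a 1,3-dioxin-4-one. Partner A is `C[C:2](=[O:1])[C:8](=[C:9]=[O:4])c1ccccn1`, which bears O1, C2, O4, C8 and C9, and partner B is `[CH2:10]=[O:5]`, which bears O5 and C10.

Start with the drawing. C9 is the central carbon of the ketene unit, with O4 on one side and C8 on the other. C8 carries the pyridine ring, and C2 carries the methyl group and O1. O1-C10 forms and C9-O5 forms in the same step. C2-C8 rises to a double bond, while O1-C2, C8-C9 and C10-O5 each drop to a single bond. The drawn product has a six-membered ring with two oxygens in it, and the third oxygen stays outside the ring as a carbonyl oxygen.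

Now the forecast, from the structures alone. The forecaster reasoned that the ketene carbon C9 would be highly electrophilic. It mistook O5 for the best nucleophile present, which is in fact the pyridine nitrogen, and reasoned that O1 would be a much weaker one, though that ketone oxygen is probably no weaker than O5. It expected C9-O5 to be partly formed at the saddle point and O1-C10 to be still long. The forecaster thought that a nearly planar geometry would keep the barrier low. It expected the pyridyl group on C8 to draw some electron density and to nudge the barrier upward slightly. It concluded that the transition state would be early because the strongly exothermic ring closure would arrive after the saddle point.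

On to the optimised saddle point, beginning with the two new bonds. The calculation has O1-C10 measuring 2.15 Å at the transition state. The forecast of 2.35 Å for O1-C10 came out 0.20 Å too long. For the other new bond, the structure shows C9-O5 measuring 2.15 Å. The forecast of 1.85 Å for C9-O5 came out 0.30 Å too short. The finished ring has O1-C10 measuring 1.41 Å at the product end of the path and C9-O5 measuring 1.38 Å. The saddle point carries a single imaginary frequency of 195i cm-1. Of the stretching of the two forming bonds in the imaginary mode, C9-O5 makes up 67%.

Charges are IAO charges and bond orders are Wiberg bond orders in the IAO basis, at B3LYP-D3(BJ)/def2-SVP. Next question: how far have the bonds come? The two new bonds stand at O1-C10 with a bond order of 0.19 at the transition state and C9-O5 with a bond order of 0.18. Around the ring, the bonds already present come in at C2-C8 with a bond order of 1.13, O1-C2 with a bond order of 1.67 and C8-C9 with a bond order of 1.44. Outside that chain, the structure has C10-O5 with a bond order of 1.74 and C9-O4 with a bond order of 2.07. O1-C10 has made 18% of its change in bond order, and C9-O5 has made 17% of its change in bond order. O1-C10 and C9-O5 are about equally far along at the transition state, with a synchronicity of 0.97 at the transition state. The path has a single stage, and along the path O1-C10 and C9-O5 change together. The two forming bonds have made 17% of their change in bond order on average at the transition state. The blind forecast that the transition state would be early holds: this is an early transition state.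

What about the energies? Convention for everything from here on: unless something else is named, an energy here is an electronic energy at ωB97M-V/def2-TZVP on geometries from B3LYP-D3(BJ)/def2-SVP in the gas phase, and a barrier is counted from the separated molecules. Over the whole step the calculation gives a reaction energy in electronic energy between the separate, relaxed molecules of the two sides at ωB97M-V/def2-TZVP//B3LYP-D3(BJ)/def2-SVP in the gas phase that comes to -33.6 kcal/mol. Reaching the saddle point means paying for the change of shape in both molecules. The electronic distortion energy of partner A at B3LYP-D3(BJ)/def2-SVP in the gas phase, 16.0 kcal/mol, is larger than that of partner B, 1.4 kcal/mol. Between the distorted pair stands an electronic interaction energy of -12.7 kcal/mol between the two distorted partners at the transition state at B3LYP-D3(BJ)/def2-SVP in the gas phase. The 16.0 kcal/mol of electronic energy to distort partner A, the 1.4 kcal/mol of electronic energy to distort partner B and the electronic interaction energy of -12.7 kcal/mol between them add up to the barrier of 4.7 kcal/mol in electronic energy above the separated molecules at B3LYP-D3(BJ)/def2-SVP in the gas phase. The climb that the last question was about comes to a barrier in electronic energy above the separated molecules at ωB97M-V/def2-TZVP//B3LYP-D3(BJ)/def2-SVP in the gas phase that comes to 8.1 kcal/mol. The blind forecast of 11.0 kcal/mol for the barrier in electronic energy above the separated molecules at ωB97M-V/def2-TZVP//B3LYP-D3(BJ)/def2-SVP in the gas phase came out 2.9 kcal/mol too high.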